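`CO[C:1](C)=[C:3]=O.C[CH:4]=[O:5]>>CO[C@@:1]1(C)[C:3](=O)[O:5][C@@H:4]1C`

`CO[C:1](C)=[C:3]=O.FC(F)(F)[CH:4]=[O:5]>>CO[C@@:1]1(C)[C:3](=O)[O:5][C@@H:4]1C(F)(F)F`

Read from left to right, both reactions drawn here are of one class: each is a [2+2] cycloaddition of a ketene with a carbonyl compound to a beta-lactone.

Same in both: the ketene, with C1 and C3 as its two cumulated carbons. C1 carries a methoxy group and a methyl group; C3 carries the ketene oxygen, and that carbonyl survives into the product. The partner is an aldehyde, with C4 as the carbonyl carbon, O5 as its oxygen and a hydrogen on C4. Bonds, for both reactions: C1-C4 forms and C3-O5 forms, and no bond breaks. C1-C3 drops to a single bond, and C4-O5 drops to a single bond. Note to self: the methyl on C1 belongs to the ketene and is there in both reactions. The one group changed is on C4: the methyl member has a methyl group there, the trifluoromethyl member a trifluoromethyl group. That puts the changed group directly on a reacting atom, at one end of the new C1-C4 bond, and next to O5. Each product is a beta-lactone with a four-membered ring. Its ring runs C1, C3, O5, C4 and back to C1, with C3 as the lactone carbonyl carbon. C1 ends up with methoxy and methyl, C4 with hydrogen and the varied group, and both are drawn as stereocentres.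

For either member a barrier is the height above the separated molecules; one set of geometries, from B3LYP-D3(BJ)/def2-SVP, serves both kinds of energy, and the harmonic frequencies come from there too; all barriers here come from one level, B3LYP-D3(BJ)/def2-SVP, in the gas phase; gaps of 1.0 kcal/mol or less are left uncalled; the free energies are for 298.15 K, each molecule taken as an ideal gas at 1 atm; at the saddle point the two molecules move as one: of two molecules' translation and rotation only one molecule's is left, and the free energy counts that loss where the electronic energy does not.

For the methyl member the barrier in electronic energy is 10.8 kcal/mol, for the trifluoromethyl member it is 7.7 kcal/mol; the gap is 3.1 kcal/mol, and the lower barrier is the trifluoromethyl member's.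

The methyl member's barrier stands at 24.9 kcal/mol and the trifluoromethyl member's at 23.1 kcal/mol in free energy; the trifluoromethyl member's is the lower by 1.8 kcal/mol.

The methyl member's barrier moves by +14.1 kcal/mol from electronic energy to free energy, the trifluoromethyl member's by +15.4 kcal/mol; the trifluoromethyl member's barrier less the methyl member's makes a gap of -3.1 kcal/mol before the change and of -1.8 kcal/mol after, a move of 1.3 kcal/mol.

For the 461 pairs counted in this class, which 357 reactions make up, the sizes of the moves have these medians: 14.1 kcal/mol for a barrier, 0.3 kcal/mol for a gap; for eight of ten gaps the move is 0.8 kcal/mol or less; of the 338 pairs whose gap is called in electronic energy, the order is kept in free energy by 325, turned round by none and too close to call for 13; the count holds this pair too.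

If a further pair of this class is in question, carry the gap over from electronic energy to free energy unchanged and allow 0.8 kcal/mol, which covers eight cases of ten; against a gap's 0.3 kcal/mol, a barrier's own median move is 14.1 kcal/mol: twice as much or more; these numbers leave aside how near the harmonic treatment comes to the truth.

Here the gap moves by 1.3 kcal/mol and so lies beyond the 0.8 kcal/mol that eight of ten keep; the trifluoromethyl member has the lower barrier in electronic energy and in free energy alike: the order holds.

How often such an estimate holds was counted on some computed cases of the class; for further cases it may hold less often.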